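Two methyl groups on silicon and, on sulfur, a two-carbon chain ending in a fluorinated benzene ring stand next to the reacting atoms in `C[Si-:8](C)[S@@H+:5]CCc1cccc(F)c1>>C[SiH:8](C)[S:5]CCc1cccc(F)c1`.

As drawn, from left to right, this step is a shift of a hydrogen from sulfur to silicon in the Lewis adduct of a silylene with a single thiol molecule, the second half of the insertion into the S-H bond, computed in the gas phase.

Where do the formal charges lie in the reactant? Si8 bears the two methyl groups and S5, and it carries a formal negative charge. S5 bears Si8, H5 and a methylene end of the chain, and it carries a formal positive charge. The fluorine stands meta to the chain on the six-membered ring.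

Which bonds change? The S5-H5 bond breaks and the Si8-H5 bond forms in the same step. H5 starts on S5 and ends on Si8, the atom directly bonded to S5.

What is new in the product `C[SiH:8](C)[S:5]CCc1cccc(F)c1`? Si8 is now a neutral centre that bears the former H5, and S5 is neutral too, bearing Si8 and the chain.

Barriers from the reactant at its lowest located minimum, in electronic energy, in the gas phase, on geometries optimised at B3LYP-D3(BJ)/def2-SVP.

Between B3LYP-D3(BJ)/def2-SVP and ωB97M-V/def2-TZVP this step's barrier moves by +4.4 kcal/mol: from 9.2 kcal/mol to 13.6 kcal/mol. In its class 141 steps are computed alike, median move +3.7 kcal/mol; eight of ten of those steps lie between +2.9 kcal/mol and +4.8 kcal/mol: this step lies inside that span. What carries over to a next step computed alike is the barrier at B3LYP-D3(BJ)/def2-SVP plus the class's median, with an allowance of 1.1 kcal/mol, as an estimate of the barrier at ωB97M-V/def2-TZVP: eight of ten or more of the counted steps lay inside. With nothing added this step's barriers at B3LYP-D3(BJ)/def2-SVP and at ωB97M-V/def2-TZVP lie 4.4 kcal/mol apart; counting the median in, the sum is 12.9 kcal/mol, the distance 0.7 kcal/mol: within the allowance. This step is itself among the 141 steps counted.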